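The step `CC[C:5](C(=[OH+])[C:8](F)=[CH2:2])=[CH2:1]>>CC[C:5]1=C(O)[C+:8](F)[CH2:2][CH2:1]1` calls for one new bond, C2-C1, which joins the two methylene ends of the cation. No bond is drawn as breaking. C2-C8 drops to a single bond, and C5-C1 drops to a single bond as well, as does the carbon-oxygen double bond. In the drawing of the product, the carbon that carries oxygen is joined to C5 by a double bond. The formal charge stands on oxygen on the left and on C8, which bears fluorine, on the right. The ethyl group stays on C5. The product holds a five-membered ring.

The step drawn here, read from left to right, is a Nazarov cyclisation.

Two questions are open. How high does the saddle point between these two structures stand? And how far does that height depend on the method used for the energy?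

A height needs a convention. What follows is electronic energy at ωB97M-V/def2-TZVP on geometries from B3LYP-D3(BJ)/def2-SVP in the gas phase wherever nothing else is named, with each barrier counted from the reactant at its lowest located minimum. The ring closure meets a 15.0 kcal/mol barrier in electronic energy above the reactant at its lowest located minimum at ωB97M-V/def2-TZVP//B3LYP-D3(BJ)/def2-SVP in the gas phase.

That is one number for one saddle point. Other levels can be applied to the very same geometries, which leaves the structures untouched and replaces the energy evaluation alone. Side by side, the barrier in electronic energy above the reactant at its lowest located minimum in the gas phase, always with the saddle point and the minima on both sides as optimised at B3LYP-D3(BJ)/def2-SVP, comes to 14.5 kcal/mol at B3LYP-D3(BJ)/def2-SVP, 15.7 kcal/mol at M06-2X/6-311+G(d,p), 16.3 kcal/mol at M06-2X/6-31G(d), 11.9 kcal/mol at PBE0-D3(BJ)/def2-TZVP and 15.0 kcal/mol at ωB97M-V/def2-TZVP.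

Each of these values can also be read as a shift from the level that produced the geometries. Taking the comparisons one at a time, set against B3LYP-D3(BJ)/def2-SVP, M06-2X/6-311+G(d,p)//B3LYP-D3(BJ)/def2-SVP raises the barrier, counted from the reactant at its lowest located minimum, by 1.2 kcal/mol, both in electronic energy in the gas phase. The next comparison has the same reference: set against B3LYP-D3(BJ)/def2-SVP, M06-2X/6-31G(d)//B3LYP-D3(BJ)/def2-SVP raises the barrier, counted from the reactant at its lowest located minimum, by 1.8 kcal/mol, both in electronic energy in the gas phase. For the third comparison, set against B3LYP-D3(BJ)/def2-SVP, PBE0-D3(BJ)/def2-TZVP//B3LYP-D3(BJ)/def2-SVP lowers the barrier, counted from the reactant at its lowest located minimum, by 2.6 kcal/mol, both in electronic energy in the gas phase.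

Where does the step lead? The step has a reaction energy in electronic energy between the minima at the two ends of the path at B3LYP-D3(BJ)/def2-SVP in the gas phase that comes to -20.7 kcal/mol. The ring closure shows a reaction energy in electronic energy between the minima at the two ends of the path at ωB97M-V/def2-TZVP//B3LYP-D3(BJ)/def2-SVP in the gas phase that comes to -22.5 kcal/mol.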